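On seeing `C/[CH:6]=[CH:3]/[CH2:5][O:9]/[CH:1]=[CH:2]\Br`, the forecaster thought of a sigmatropic shift running through six atoms. Anyone can read the bookkeeping off the drawing. O9-C5 breaks and C2-C6 forms. C1-O9 rises to a double bond and so does C5-C3, while C2-C1 and C3-C6 drop to single bonds, giving the aldehyde `C[C@@H:6]([CH:3]=[CH2:5])[C@H:2](Br)[CH:1]=[O:9]`. C6 bears a methyl group and C2 bears the bromine.

What would have to be known for a barrier? The forecaster reasoned that the methyl group on C6 should push the barrier up slightly and should lengthen the forming bond somewhat. It reasoned that the bromine on C2 would steady negative character growing on the vinyl ether part as the carbon-oxygen bond loosens, and that this should pull the barrier back. The forecaster concluded that the two effects would cancel, so that the barrier should lie close to that of the unsubstituted parent ether. For the geometry the forecaster pictured a carbon-oxygen bond already stretched beside a carbon-carbon contact still long. The forecaster judged that both bonds would stand about midway with the pi bonds in mid-migration, so it guessed a central transition state.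

What does the saddle point look like? In the calculation the reacting atoms form a ring of six atoms in a chair, with a single imaginary frequency of 377i cm-1. How long is the new contact there? The optimised structure has a C2-C6 distance of 2.46 Å at the transition state, against a C2-C6 distance of 1.54 Å at the product end of the path. The blind forecast of 2.30 Å for C2-C6 at the transition state came out 0.16 Å too short. And the bond that is given up? It starts from an O9-C5 distance of 1.43 Å at the reactant end of the path and reaches an O9-C5 distance of 2.04 Å at the transition state. On this length, the forecast of 1.95 Å for O9-C5 came out 0.09 Å too short, which counts as a hit.

Distances alone do not say how much bonding is left, and a measure is needed: the bond orders are of Wiberg's kind, in the IAO basis and the charges are IAO charges, at B3LYP-D3(BJ)/def2-SVP. By that measure C2-C6 stands at 27% of its change in bond order at the transition state, and O9-C5 stands at 63% of its change in bond order. Against the guess that both bonds would stand about midway, C2-C6 falls short of that point and O9-C5 is past it. The four bonds of the pi frame can be asked the same thing: the saddle point shows a bond order of 1.46 for C1-O9, a bond order of 1.45 for C5-C3 and a bond order of 1.46 for C2-C1, and the fourth has a bond order of 1.48 for C3-C6. Where does the whole change stand? Computed over both bonds, on average the two forming and breaking bonds stand at 45% of their change in bond order. As to the place of the saddle point on the path, the blind forecast that the transition state would be central holds: this is a central transition state.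

How high is the climb, and counted from where? The convention comes before the number: barriers are counted from the minimum at the reactant end of the path; unless something else is named they are given in electronic energy with zero-point energy, in the gas phase, at ωB97M-V/def2-TZVP//B3LYP-D3(BJ)/def2-SVP. Does the medium matter for this step? In the polar case, going from the gas phase to the SMD (solvation model based on density) continuum model of acetonitrile at B3LYP-D3(BJ)/def2-SVP, in electronic energy, moves the barrier, counted from the reactant at its lowest located minimum, by 0.3 kcal/mol, which counts as about the same. Beyond the saddle point lies a reaction energy in electronic energy with zero-point energy between the minima at the two ends of the path at ωB97M-V/def2-TZVP//B3LYP-D3(BJ)/def2-SVP in the gas phase that comes to -16.2 kcal/mol. The climb itself comes out as a 30.4 kcal/mol barrier in electronic energy with zero-point energy above the minimum at the reactant end of the path at ωB97M-V/def2-TZVP//B3LYP-D3(BJ)/def2-SVP in the gas phase. The blind forecast of 29.0 kcal/mol for the barrier in electronic energy with zero-point energy above the minimum at the reactant end of the path at ωB97M-V/def2-TZVP//B3LYP-D3(BJ)/def2-SVP in the gas phase came out 1.4 kcal/mol too low, which counts as a hit.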